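Drawn with its labelled atoms, the step is `CC[C@@H:5](CC(=O)OC)[C:8](=O)[CH:2]=[N+:9]=[N-:4]>>CC[C@@H:5](CC(=O)OC)[CH:2]=[C:8]=O.[N:9]#[N:4]`. The step drawn here, read from left to right, is a Wolff rearrangement. The reactant `CC[C@@H:5](CC(=O)OC)[C:8](=O)[CH:2]=[N+:9]=[N-:4]` is an open-chain diazo ketone, and a methyl ester stands at the end of one of its branches. The atoms that take part are three carbons, C2, C5 and C8, and two nitrogens, N9 and N4. C2 bears one hydrogen and is joined to N9 of the diazo group. N9 carries a formal positive charge and the terminal N4 a formal negative charge. C8, next to C2, is the carbonyl carbon of the ketone: it bears the oxygen, and its two single bonds run to C2 and C5. C5 is a stereocentre with four different substituents: one hydrogen, an ethyl group, C8, and a methylene group that leads to the methyl ester. Neither the ethyl group nor the ester group holds a bond that changes, and the ketone oxygen remains on C8.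

Two bonds break in this step, C5-C8 and C2-N9, and one new bond forms, C5-C2. C5 thus changes its carbon partner from C8 to C2, and the diazo nitrogens part from C2. C8-C2 rises to a double bond, and N9-N4 rises to a triple bond. The main product `CC[C@H:5]([CH:2]=[C:8]=O)CC(=O)OC` is a ketene: C2 now bears its hydrogen, C5 and a double bond to C8, and C8 bears two double bonds, one to C2 and one to oxygen. The second product is dinitrogen, `[N:9]#[N:4]`, with no formal charges left on N9 or N4. The labelled drawing keeps the same arrangement at C5, with C2 written in the place of C8. Both barriers count from the reactant at its lowest located minimum, at B3LYP-D3(BJ)/def2-SVP in the gas phase, with geometries and harmonic frequencies of that level; in this class one molecule passes through the saddle point. The energy that vibrations keep at absolute zero, the zero-point energy, differs between starting point and saddle point: that difference is added. The barrier goes from 41.9 kcal/mol in electronic energy to 38.2 kcal/mol with zero-point energy: by -3.7 kcal/mol. 104 reactions counted for the class: a median correction of -3.6 kcal/mol, four in five between -3.9 kcal/mol and -3.3 kcal/mol. Taking 3.6 kcal/mol off the electronic barrier of each of these reactions gave the one with zero-point energy to within 0.3 kcal/mol in at least four cases in five: the margin to keep. For this reaction the median correction gives 38.3 kcal/mol, the computed barrier 38.2 kcal/mol: a gap of 0.1 kcal/mol, inside the margin. With the geometries unchanged, a better level, ωB97M-V/def2-TZVP, gives this step an electronic barrier of 31.4 kcal/mol.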